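`C[Si:9](C)(C)[C@@H:1]1[CH:7]=[CH:8][CH:6]=[C:2]1F`

Si9-C7 forms and Si9-C1 breaks in this reaction: `C[Si:9](C)(C)[C@@H:1]1[CH:7]=[CH:8][CH:6]=[C:2]1F>>C[Si:9](C)(C)[C@H:7]1[CH:1]=[C:2](F)[CH:6]=[CH:8]1`. The step drawn here, read from left to right, is a [1,5]-sigmatropic shift of a silyl group around a cyclopentadiene ring. What do you have on the left? The reactant, `C[Si:9](C)(C)[C@@H:1]1[CH:7]=[CH:8][CH:6]=[C:2]1F`, is a five-membered carbon ring with a trimethylsilyl group and a fluorine atom on it. Let us walk round that ring, atom by atom. Start at C1: it carries one hydrogen and the trimethylsilyl group, attached through Si9, and it has single bonds to both of its ring neighbours, C7 and C2. C1 is the one ring carbon with no double bond. Next comes C7, which has one hydrogen and a double bond to C8. C8 also has one hydrogen, and a single bond joins it to C6. C6 has one hydrogen and a double bond to C2. C2 closes the ring back to C1, and it bears the fluorine atom.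

Which groups stand on or next to the reacting atoms, then? Si9 bears three methyl groups, and these stay on it from left to right. C1, the carbon that Si9 leaves, has the fluorine-bearing C2 as a neighbour. C7, the carbon that receives Si9, bears one hydrogen, and its neighbour C8 bears one hydrogen too.

Now the right-hand side. The product, `C[Si:9](C)(C)[C@@H:7]1[CH:8]=[CH:6][C:2](F)=[CH:1]1`, keeps its ring of carbons, and no bond between ring atoms breaks. C7 now bears Si9 and one hydrogen, and it is the one ring carbon with no double bond. What has to happen to the double bonds? C1-C2 rises to a double bond. C8-C6 rises to a double bond. C7-C8 drops to a single bond. C6-C2 drops to a single bond. You end with two double bonds in the ring, as you began, but now they are C1-C2 and C8-C6. Where is the fluorine on the right? C2 still bears it, with a double bond to C1 and a single bond to C6. C1 keeps its hydrogen. On the right, then, the fluorine-bearing carbon C2 is one atom removed from C7, with C1 between them.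

Energies are electronic, at B3LYP-D3(BJ)/def2-SVP in the gas phase, counted from the minimum at the reactant end of the path; how far a bond has come means the share made of its change in Wiberg bond order between the path's two ends. 16.8 kcal/mol up to the saddle point, +0.3 kcal/mol from end to end of the path. The saddle point has Si9-C7 at 2.21 Å (bond order 0.37) and Si9-C1 at 2.18 Å (bond order 0.39). There the two forming and breaking bonds have come 49% of their way on the mean; in its class, 152 steps computed alike, the median is 51% and eight of ten lie between 49% and 54%: this step lies at the lower edge of that span. Up to a reaction energy of +1.4 kcal/mol, their median, these steps make up the half with the lower reaction energies, with saddle points at a median of 50%; the other half at 52%: in this class the bonds have come less far at the saddle points of the steps with the lower reaction energies; this step is of the half with the lower reaction energies. Three classes, computed alike and ordered by their median reaction energies, each with that median and, behind it, the median of how far the bonds have come at its saddle points: a 1,3-dipolar cycloaddition of an azomethine ylide to an alkene, 258 steps: -43.0 kcal/mol, 27%; a four-electron ring opening of a 2H-oxete, 209 steps: -27.6 kcal/mol, 48%; this step's class, 152 steps: +1.4 kcal/mol, 51%.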